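Which bonds have to be made and broken in `CC(N)(N)[C:6](=[O:3])[CH2:8][OH:1]>>CC(N)(N)[CH:6]([OH:3])[CH:8]=[O:1]`, and how does the barrier of this step stand among steps of its kind? In this step, as in every member of its class, a carbon-hydrogen bond forms, a hydrogen-oxygen bond forms, a carbon-hydrogen bond breaks, a hydrogen-oxygen bond breaks, a carbon-oxygen single bond becomes a double bond and a carbon-oxygen double bond becomes a single bond; the members are steps that start from one molecule, all from two public data sets and recomputed here. In the steps of one class the same bonds change and the same ones share an atom; the members have at most 10 non-hydrogen atoms. The reactant is a hydroxy ketone with a chain of four carbons. C6 carries the carbonyl oxygen O3 and stands between C8 and a carbon that bears a methyl group and two amino groups. C8 is a methylene carbon: it bears H8, a second hydrogen and the hydroxy oxygen O1, and O1 carries H1. H8 passes from C8 to C6: C6-H8 forms and C8-H8 breaks. H1 passes from O1 to O3: O3-H1 forms and O1-H1 breaks. C8-O1 rises to a double bond, and C6-O3 drops to a single bond. At the saddle point the reacting atoms form a ring of six atoms: C6, O3, H1, O1, C8 and H8. The product is a hydroxy aldehyde, in which C8 is the aldehyde carbon with O1 as its carbonyl oxygen, and C6 bears the former H8 and the new hydroxy group on O3. Electronic energies in the gas phase, barriers from the minimum at the reactant end of the path; both levels on geometries from B3LYP-D3(BJ)/def2-SVP. From M06-2X/def2-TZVP to ωB97M-V/def2-TZVP this step's barrier goes from 45.3 kcal/mol to 44.4 kcal/mol: by -0.9 kcal/mol. For that change the class's median is -0.9 kcal/mol over 80 steps computed alike; eight of ten lie between -1.5 kcal/mol and -0.3 kcal/mol; this step lies inside that span. For a next step of this class computed alike, add the class's median to its barrier at M06-2X/def2-TZVP and allow 0.6 kcal/mol either way for the barrier at ωB97M-V/def2-TZVP: in the class itself that held for eight of ten or more of the steps. This step's own barriers, 45.3 kcal/mol at M06-2X/def2-TZVP and 44.4 kcal/mol at ωB97M-V/def2-TZVP, differ by 0.9 kcal/mol; the class's median added gives a sum of 44.4 kcal/mol, 0.0 kcal/mol away: within the allowance. This step is one of the 80 steps counted.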